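Given `c1cc(ccc1C(=O)c1ccc(C(N[C@@H]2C(N3[C@@H]2SC([C@@H]3[C:7]([O-:9])=O)(C)C)=O)=O)cc1)Cl.C([CH2:5][Br:2])=C>>C=C[CH2:5][O:9][C:7](=O)[C@H]1C(S[C@H]2N1C(=O)[C@H]2NC(=O)c1ccc(C(=O)c2ccc(cc2)Cl)cc1)(C)C.[Br-:2]`, the forecaster reasoned that O9 should reach C5 while bromide departs. The step is a displacement of halide from an alkyl halide by a carboxylate. What would decide the height of the barrier? The forecaster thought the carboxylate a modest nucleophile because its charge is shared over two oxygens. It also reasoned that the amide hydrogen and the aroyl framework could stabilise the anion. Those effects should favour the reactants over the transition state and should raise the barrier. The vinyl group beside C5 should help, since its pi system could overlap with the orbital forming at that carbon. The forecaster assumed that C5 should be open to approach, with only two hydrogens and the vinyl group on it. The forecaster guessed one figure for the barrier after weighing these effects.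

What about the two bonds at the saddle point? The step was expected to release energy, so the forecaster pictured the bond to bromine as only partly stretched. It reasoned that the new carbon-oxygen bond should remain long. The forecaster assumed that both bonds should be extended, and it guessed a figure for each.

Three things now have to be known: the height of the barrier and those two lengths. OrbMol v2 (a neural network potential) supplied both geometries and energies. Barriers count from the complex of both partners, as gas-phase electronic energy, except where stated.

How large is the barrier? The calculation answers with a barrier of 14.9 kcal/mol. The blind guess of 14.0 kcal/mol for the barrier proved 0.9 kcal/mol too low. The path was traced from one starting conformer.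

What does the geometry look like around C5? The optimised structure has an angle O9-C5-Br2 of 165° at the saddle. Bonding has to be weighed next, and GFN2-xTB provided the Wiberg bond orders and the charges. The two bonds that form and break carry a bond order of 0.46 for C5-Br2 at the transition state and a bond order of 0.30 for O9-C5. The carboxylate carbon enters the account too, with a bond order of 1.41 for C7-O9.

What do the lengths say? The bond that breaks is C5-Br2. The computation finds a C5-Br2 length of 1.98 Å at the path's start and C5-Br2 measuring 2.49 Å at the saddle. The guess of 2.37 Å for C5-Br2 was 0.12 Å too short.

That leaves the new bond, O9-C5, which is absent from the reactants as drawn. The computed geometries have O9-C5 of length 1.44 Å at the product end of the path and O9-C5 measuring 2.05 Å in the transition state. The guess of 2.05 Å for O9-C5 came out right to the printed digit. The potential aims to copy ωB97M-V with def2-TZVPD.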